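Reading `C[C:2]#[N+:6][S-:1].C/[CH:4]=[N:3]/c1ccc(Cl)cc1>>C[C:2]1=[N:6][S:1][N:3](c2ccc(Cl)cc2)[C@H:4]1C` from the left, I start with what sits on the reacting atoms. C2 carries a methyl group and is triple-bonded to N6, and N6 holds the terminal S1, with a formal plus on N6 and a formal minus on S1. In the partner, C4 carries a methyl group and a hydrogen and is double-bonded to N3, and N3 carries the para-chlorophenyl ring. The product is a five-membered ring with a methyl group on each ring carbon, the aryl group on a ring nitrogen and no formal charges. Two bonds form: C2-C4 and S1-N3. C4-N3 drops to a single bond, and C2-N6, drawn triple on the left, is drawn double on the right.

The step drawn here, read from left to right, is a 1,3-dipolar cycloaddition of a nitrile sulfide to an imine. This way round is computed here as a rival to the other one; whether partners of these two kinds take it in an experiment is not said here.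

How high is the climb to the saddle point, how much energy does the step give back, and what do those figures become at another level? The saddle point and the minima on both sides were optimised at B3LYP-D3(BJ)/def2-SVP, and each further level here is a single point on those geometries. Unless something else is named, an energy here is an electronic energy at B3LYP-D3(BJ)/def2-SVP in the gas phase, and a barrier is counted from the separated molecules. The calculation finds a 10.5 kcal/mol barrier in electronic energy above the separated molecules at B3LYP-D3(BJ)/def2-SVP in the gas phase. For the step as a whole, the same structures give a reaction energy in electronic energy between the separate, relaxed molecules of the two sides at B3LYP-D3(BJ)/def2-SVP in the gas phase that comes to -25.4 kcal/mol.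

Now the next level, on those same structures. Its single points put the saddle point at a 17.4 kcal/mol barrier in electronic energy above the separated molecules at M06-2X/6-311+G(d,p)//B3LYP-D3(BJ)/def2-SVP in the gas phase. The two ends of the step come out with a reaction energy in electronic energy between the separate, relaxed molecules of the two sides at M06-2X/6-311+G(d,p)//B3LYP-D3(BJ)/def2-SVP in the gas phase that comes to -26.3 kcal/mol. In electronic energy in the gas phase, the change from B3LYP-D3(BJ)/def2-SVP to M06-2X/6-311+G(d,p)//B3LYP-D3(BJ)/def2-SVP raises the barrier, counted from the separated molecules, by 6.9 kcal/mol.

What does the remaining level give? The saddle point stands at an 18.9 kcal/mol barrier in electronic energy above the separated molecules at M06-2X/def2-TZVP//B3LYP-D3(BJ)/def2-SVP in the gas phase. The two ends of the step show a reaction energy in electronic energy between the separate, relaxed molecules of the two sides at M06-2X/def2-TZVP//B3LYP-D3(BJ)/def2-SVP in the gas phase that comes to -27.2 kcal/mol. In electronic energy in the gas phase, the change from B3LYP-D3(BJ)/def2-SVP to M06-2X/def2-TZVP//B3LYP-D3(BJ)/def2-SVP raises the barrier, counted from the separated molecules, by 8.4 kcal/mol.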